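`C/[N+:4]([CH2-:6])=[CH:2]\c1ccc(F)cc1.CS[C:3]#[CH:5]`

Let us stand at the board and take one position, the group on C3, where four groups are tried: methylthio, chloro, bromo and hydroxymethyl.

We draw the methylthio member in full: `C/[N+:4]([CH2-:6])=[CH:2]\c1ccc(F)cc1.CS[C:3]#[CH:5]>>CS[C:3]1=[CH:5][CH2:6][N:4](C)[C@@H:2]1c1ccc(F)cc1`. On the left stands `[CH2-:6]/[N+:4](C)=[CH:2]/c1ccc(F)cc1`. Its N4 carries a formal positive charge and a methyl group, and its C6 is a methylene end with a formal negative charge. N4 is also doubly bonded to C2, and C2 bears the fluorophenyl ring. The second molecule is the alkyne `[CH:5]#[C:3]SC`: C3 bears the methylthio group and C5 bears a hydrogen. That first molecule stays the same in all four members. Only the alkyne changes, to `C#CCl`, `C#CBr` and `C#CCO`.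

Now we read what the drawing demands. Two bonds form in every member, C2-C3 and C6-C5. The reacting atoms C2, C3, C5, C6 and N4 make a ring of five atoms at the transition state. C2-N4 drops to a single bond. C3-C5, triple in the alkyne, is drawn double in the product, which for our drawn member is `CS[C:3]1=[CH:5][CH2:6][N:4](C)[C@@H:2]1c1ccc(F)cc1`. The formal charges are gone there, and N4 is a neutral ring nitrogen bearing its methyl group.

Where does the variation sit? Directly on C3, so on a reacting atom, at one of the two new bonds. C5 keeps its hydrogen throughout. Let us sort the members by the atom bound to C3. The chloro and bromo members have a halogen there, the methylthio member has sulfur, and the hydroxymethyl member has carbon, with the oxygen attached to that carbon. The ring size at the transition state gives us no grouping, as all four share it. In the product, the group stays on the ring double bond, next to C2.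

So we have two open questions. How high is the barrier for each group? And which other quantity changes from member to member along with it?

Before any energy goes on the board, energies are given in electronic energy at ωB97M-V/def2-TZVP//B3LYP-D3(BJ)/def2-SVP in the gas phase and a barrier is counted from the separated molecules, unless something else is named. In the calculation, for the pair with chlorine and sulfur on C3, the barrier in electronic energy above the separated molecules at ωB97M-V/def2-TZVP//B3LYP-D3(BJ)/def2-SVP in the gas phase for the chloro member, -1.7 kcal/mol, is higher than that for the methylthio member, -4.3 kcal/mol. Computed for the remaining pair, with bromine and carbon on C3, the barrier in electronic energy above the separated molecules at ωB97M-V/def2-TZVP//B3LYP-D3(BJ)/def2-SVP in the gas phase for the bromo member, -2.5 kcal/mol, and that for the hydroxymethyl member, -3.0 kcal/mol, are about the same. Across all four, the calculation spans a range of 2.6 kcal/mol between the lowest and the highest value of the barrier in electronic energy above the separated molecules at ωB97M-V/def2-TZVP//B3LYP-D3(BJ)/def2-SVP in the gas phase in the series.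

Now the reaction energies, from the separate molecules to the ring. In rising order of the reaction energy in electronic energy between the separate, relaxed molecules of the two sides at ωB97M-V/def2-TZVP//B3LYP-D3(BJ)/def2-SVP in the gas phase: the chloro member, -97.6 kcal/mol, and the bromo member, -97.1 kcal/mol, about the same; the hydroxymethyl member, -92.1 kcal/mol; the methylthio member, -90.3 kcal/mol. Does the reaction energy go along with the barrier here? Among the four members, in every pair that differs in both, the lower barrier in electronic energy above the separated molecules at ωB97M-V/def2-TZVP//B3LYP-D3(BJ)/def2-SVP in the gas phase goes with the higher reaction energy between the separate, relaxed molecules of the two sides.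

Next we turn to the transition state itself. For the bonding there we need a common measure: bond orders are Wiberg bond orders in the IAO basis, at B3LYP-D3(BJ)/def2-SVP. Where on the path does this point stand? The transition state is early in all four members. How far have the two new bonds come, member by member? The two forming bonds have made 13% of their change in bond order on average at the transition state of the methylthio member, and the two forming bonds have made 15% of their change in bond order on average at the transition state of the chloro member. For the other two, the two forming bonds have made 13% of their change in bond order on average at the transition state of the bromo member, and the two forming bonds have made 17% of their change in bond order on average at the transition state of the hydroxymethyl member.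

How evenly do the two new bonds share that change? In rising order of the synchronicity at the transition state: the methylthio member, 0.78; the hydroxymethyl member, 0.86; the bromo member, 0.95, and the chloro member, 0.95, about the same. For the two halogen members, C6-C5 and C2-C3 are about equally far along at the transition state of the chloro member, and C6-C5 and C2-C3 are about equally far along at the transition state of the bromo member.

That leaves the distances, one bond at a time. We begin with C2-C3, the bond at the carbon that carries the group. In rising order of the length of C2-C3 at the transition state: the chloro member, 2.58 Å, and the hydroxymethyl member, 2.58 Å, about the same; the bromo member, 2.64 Å; the methylthio member, 2.69 Å. At the other alkyne carbon, the one with the hydrogen, the new bond is C6-C5. In rising order of the length of C6-C5 at the transition state: the hydroxymethyl member, 2.44 Å, and the methylthio member, 2.47 Å, about the same; the chloro member, 2.57 Å, and the bromo member, 2.60 Å, about the same. Does the C6-C5 distance go along with the barrier here? Among the four members, in every pair that differs in both, the lower barrier in electronic energy above the separated molecules at ωB97M-V/def2-TZVP//B3LYP-D3(BJ)/def2-SVP in the gas phase goes with the shorter C6-C5 distance at the transition state; in one further pair the barrier differs though that distance does not.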